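Start with the drawing: `CCC/[C:4](C)=[S+:8]/[O-:5].COC(=O)[CH:7]=[CH2:1]>>CCC[C@:4]1(C)[S:8][O:5][C@@H:7](C(=O)OC)[CH2:1]1`. C4 carries a methyl group and a propyl group, and it is double-bonded to S8, which bears the positive charge and holds O5, which bears the negative one. On the other partner, C7 carries the methyl ester group and C1 is a plain methylene end. Reading across the arrow, C4-C1 forms and O5-C7 forms, while C4-S8 drops to a single bond and C1-C7 drops to a single bond. The product ring holds C4, S8, O5, C7 and C1, so it has five members. The step drawn here, read from left to right, is a 1,3-dipolar cycloaddition of a sulfine (a thiocarbonyl oxide) to an alkene. The path studied is exo, with the ester carbonyl group s-cis to the reacting C1-C7 double bond.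

The forecaster thought that C4 would pay for turning into a quaternary carbon. It judged the sulfine to be a weak dipole. It mistakenly assumed that the acrylate would pay a small penalty for the s-cis form, which methyl acrylate in fact slightly prefers in the gas phase. It reasoned that the exo path would help a little, but that no attractive overlap would make up for the cost. It expected a barrier somewhat above that of an unhindered dipole. For the overall change, the forecaster expected a gain from two pi bonds becoming two sigma bonds. It also expected a gain from the end of the charge separation in the sulfine. It reasoned that the weak sulfur-oxygen bond and the quaternary ring carbon would temper that gain. It concluded that the step would still clearly release energy.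

Before any height, the ground rules: barriers are counted from the separated molecules; unless something else is named they are given in electronic energy, in the gas phase, at ωB97M-V/def2-TZVP//B3LYP-D3(BJ)/def2-SVP. For this step the calculation gives a barrier in electronic energy above the separated molecules at ωB97M-V/def2-TZVP//B3LYP-D3(BJ)/def2-SVP in the gas phase that comes to 21.2 kcal/mol. On the height of this climb, the blind forecast of 18.0 kcal/mol for the barrier in electronic energy above the separated molecules at ωB97M-V/def2-TZVP//B3LYP-D3(BJ)/def2-SVP in the gas phase was 3.2 kcal/mol too low.

The computed path also shows a barrier in electronic energy above the complex of the two partners at ωB97M-V/def2-TZVP//B3LYP-D3(BJ)/def2-SVP in the gas phase that comes to 27.7 kcal/mol. Next comes the gap between the two zeros. Counted from the complex of the two partners the barrier in electronic energy at B3LYP-D3(BJ)/def2-SVP in the gas phase is 9.5 kcal/mol higher than counted from the separated molecules. Keep basis-set superposition in mind: with a double-zeta basis, partners that sit close use each other's basis functions, so the complex and the saddle point both come out a few kcal/mol too low relative to the separated molecules.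

The same saddle point and minima can also be put through other levels. On the geometries optimised at B3LYP-D3(BJ)/def2-SVP, the saddle point's and those of the minima on both sides, the barrier in electronic energy above the separated molecules in the gas phase comes to 9.5 kcal/mol at B3LYP-D3(BJ)/def2-SVP, 9.3 kcal/mol at PBE0-D3(BJ)/def2-SVP, 17.6 kcal/mol at PBE0-D3(BJ)/def2-TZVP and 21.2 kcal/mol at ωB97M-V/def2-TZVP. Taking the changes one at a time, in electronic energy in the gas phase, the change from B3LYP-D3(BJ)/def2-SVP to PBE0-D3(BJ)/def2-SVP//B3LYP-D3(BJ)/def2-SVP moves the barrier, counted from the separated molecules, by 0.3 kcal/mol, which counts as about the same. Next, in electronic energy in the gas phase, the change from B3LYP-D3(BJ)/def2-SVP to PBE0-D3(BJ)/def2-TZVP//B3LYP-D3(BJ)/def2-SVP raises the barrier, counted from the separated molecules, by 8.1 kcal/mol.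

That leaves the place where the step leads. The step has a -27.4 kcal/mol reaction energy in electronic energy between the separate, relaxed molecules of the two sides at ωB97M-V/def2-TZVP//B3LYP-D3(BJ)/def2-SVP in the gas phase. The blind forecast of -26.0 kcal/mol for the reaction energy in electronic energy between the separate, relaxed molecules of the two sides at ωB97M-V/def2-TZVP//B3LYP-D3(BJ)/def2-SVP in the gas phase was 1.4 kcal/mol too high, which counts as a hit. The path itself shows a -20.9 kcal/mol reaction energy in electronic energy between the minima at the two ends of the path at ωB97M-V/def2-TZVP//B3LYP-D3(BJ)/def2-SVP in the gas phase. The same two minima also carry a -25.0 kcal/mol reaction energy in electronic energy between the minima at the two ends of the path at B3LYP-D3(BJ)/def2-SVP in the gas phase.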